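The forecaster's first thought on seeing `COC(C)(C)C1OO1` beside `CO[C@H]1OOC1(C)C` would be of a methoxy group walking from one carbon to its neighbour while a small peroxide ring opens and recloses. Let us put the labels on the board: `C[O:9][C:1](C)(C)[CH:8]1O[O:6]1>>C[O:9][C@H:8]1O[O:6][C:1]1(C)C`. As drawn, the reactant has a three-membered ring of C8 and two oxygens, the product a four-membered ring that takes in C1 as well. The oxygen-oxygen bond stands on both sides of the arrow. C8-O6 breaks and C1-O6 forms; C1-O9 breaks and C8-O9 forms.

The forecaster reasoned that the two methyl groups on C1 should steady positive charge there as the methoxy oxygen leaves. It thought that O6 would feed electron density into that same carbon. At C8, the forecaster expected cationic character from the ring opening, and it expected the lone pair of the arriving O9 to steady it. Ring relief was expected to count for little toward the barrier, and the forecaster guessed a height that it thought usual for four-centre shifts in small peroxide rings. With help at both carbons, the forecaster pictured O9 sitting almost evenly between C1 and C8, with both partial bonds stretched and the breaking one expected a little shorter than the forming one. The saddle point should then look like neither end of the path.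

Now we go to the optimised saddle point, where the reacting atoms make a ring of four. We start with the migrating oxygen and the carbon it is leaving. At the outset the optimised geometry shows a C1-O9 distance of 1.43 Å at the reactant end of the path, and at the top of the path we find a C1-O9 distance of 1.92 Å at the transition state. On this bond, the forecast of 1.95 Å for C1-O9 is 0.03 Å longer than the calculated value and counts as a hit. Next we look at the other side of the bridge, where the structure has a C8-O9 distance of 1.65 Å, against a C8-O9 distance of 1.38 Å at the product end of the path. The blind forecast of 2.05 Å for C8-O9 at the transition state is 0.40 Å longer than the calculated value. For the two bonds to O6 we write down a C8-O6 distance of 1.92 Å and a C1-O6 distance of 2.44 Å.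

How far has each bond come? A word on terms: by bond order is meant the Wiberg bond order in the IAO basis, by charge the IAO charge, at B3LYP-D3(BJ)/def2-SVP. For the ring-opening bond, C8-O6 stands at 78% of its change in bond order at the transition state, and for the ring-closing one, C1-O6 stands at 14% of its change in bond order. For the methoxy shift, C1-O9 stands at 59% of its change in bond order, while C8-O9 stands at 57% of its change in bond order. We also note that on average the four forming and breaking bonds stand at 52% of their change in bond order. As for where the saddle point lies, the blind forecast that the transition state would be central holds: this is a central transition state.

O6 deserves a glance of its own. The calculation has O6 with a charge of -0.23 e at the reactant end of the path and O6 with a charge of -0.48 e at the transition state.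

What remains is the height of the pass. Our convention: what follows is electronic energy at ωB97M-V/def2-TZVP on geometries from B3LYP-D3(BJ)/def2-SVP in the gas phase wherever nothing else is named, with each barrier counted from the minimum at the reactant end of the path. The two ends of the path are separated by a reaction energy of -2.0 kcal/mol in electronic energy between the minima at the two ends of the path at ωB97M-V/def2-TZVP//B3LYP-D3(BJ)/def2-SVP in the gas phase. The climb comes out as a barrier in electronic energy above the minimum at the reactant end of the path at ωB97M-V/def2-TZVP//B3LYP-D3(BJ)/def2-SVP in the gas phase that comes to 68.4 kcal/mol. Set against that number, the blind forecast of 33.0 kcal/mol for the barrier in electronic energy above the minimum at the reactant end of the path at ωB97M-V/def2-TZVP//B3LYP-D3(BJ)/def2-SVP in the gas phase lies 35.4 kcal/mol under the calculated value.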